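`COC(=O)C[C@:3]12O[C@H:7]([CH:9]=[CH:6]1)[C:5](C(F)(F)F)=[C:4]2C(F)(F)F`

I start with what is drawn. C3 carries a methylene chain ending in the ester group. It is also bonded to the bridging oxygen, to C4 and to C6. C7 carries a hydrogen and the same oxygen, and it is bonded to C5 and C9. C4 and C5 each carry a trifluoromethyl group and share a double bond. C6 and C9 share the other double bond.

Here is the step: `COC(=O)C[C@:3]12O[C@H:7]([CH:9]=[CH:6]1)[C:5](C(F)(F)F)=[C:4]2C(F)(F)F>>COC(=O)C[c:3]1o[cH:7][cH:9][cH:6]1.FC(F)(F)[C:5]#[C:4]C(F)(F)F`.

As drawn, from left to right, this step is a retro-Diels-Alder loss of an alkyne from a 7-oxanorbornadiene to a furan.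

C3-C4 breaks. C7-C5 breaks. On the right, C5-C4 is drawn as a triple bond.

What would one expect from these structures alone? The forecaster reasoned that trading two carbon-carbon single bonds for pi bonds would be costly. It reasoned that the stabilised furan ring and the relief of the bicycle would pay much of that cost back. It expected the fragmentation to be somewhat uphill in electronic energy. The forecaster reasoned that the barrier should come from the partial loss of two single bonds while the furan ring is still incomplete.

Now I need a height for the climb. Energies are given in electronic energy at ωB97M-V/def2-TZVP//B3LYP-D3(BJ)/def2-SVP in the gas phase, unless something else is named, and a barrier is counted from the reactant at its lowest located minimum. The calculation gives a 38.2 kcal/mol barrier in electronic energy above the reactant at its lowest located minimum at ωB97M-V/def2-TZVP//B3LYP-D3(BJ)/def2-SVP in the gas phase. The blind forecast of 31.0 kcal/mol for the barrier in electronic energy above the reactant at its lowest located minimum at ωB97M-V/def2-TZVP//B3LYP-D3(BJ)/def2-SVP in the gas phase was 7.2 kcal/mol too low.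

I commit to that saddle point and change only the kind of energy. With zero-point energy I get a 36.0 kcal/mol barrier in electronic energy with zero-point energy above the reactant at its lowest located minimum at ωB97M-V/def2-TZVP//B3LYP-D3(BJ)/def2-SVP in the gas phase. Enthalpy comes next, with a 36.6 kcal/mol barrier in enthalpy above the reactant at its lowest located minimum at ωB97M-V/def2-TZVP//B3LYP-D3(BJ)/def2-SVP in the gas phase.

The free energy of activation is the difference in free energy between the saddle point and the reactant. For this step I get a 34.8 kcal/mol barrier in free energy (harmonic, 1 atm) above the reactant at its lowest located minimum at ωB97M-V/def2-TZVP//B3LYP-D3(BJ)/def2-SVP in the gas phase. Going from electronic energy to free energy (harmonic, 1 atm) at B3LYP-D3(BJ)/def2-SVP in the gas phase lowers the barrier, counted from the reactant at its lowest located minimum, by 3.5 kcal/mol. Now the low modes: I get a 35.2 kcal/mol barrier in free energy (low modes after Grimme, 1 atm) above the reactant at its lowest located minimum at ωB97M-V/def2-TZVP//B3LYP-D3(BJ)/def2-SVP in the gas phase.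

The standard state is my last change. The harmonic treatment stands at a 34.8 kcal/mol barrier in free energy (harmonic, 1 M) above the reactant at its lowest located minimum at ωB97M-V/def2-TZVP//B3LYP-D3(BJ)/def2-SVP in the gas phase. The treatment of the low modes stands at a 35.2 kcal/mol barrier in free energy (low modes after Grimme, 1 M) above the reactant at its lowest located minimum at ωB97M-V/def2-TZVP//B3LYP-D3(BJ)/def2-SVP in the gas phase.

Where does the step lead? The path ends with a 22.2 kcal/mol reaction energy in electronic energy between the minima at the two ends of the path at ωB97M-V/def2-TZVP//B3LYP-D3(BJ)/def2-SVP in the gas phase. I also find an 18.0 kcal/mol reaction energy in electronic energy between the minima at the two ends of the path at B3LYP-D3(BJ)/def2-SVP in the gas phase. Last I note a 27.6 kcal/mol reaction energy in electronic energy between the separate, relaxed molecules of the two sides at ωB97M-V/def2-TZVP//B3LYP-D3(BJ)/def2-SVP in the gas phase. The blind forecast of 4.0 kcal/mol for the reaction energy in electronic energy between the separate, relaxed molecules of the two sides at ωB97M-V/def2-TZVP//B3LYP-D3(BJ)/def2-SVP in the gas phase was 23.6 kcal/mol too low.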